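Reading `C[C:3](C[CH:6]=[C:2](C)C)=[C:9]=N>>[H]/N=[C:9]1/[C:3]2(C)C[CH:6]2[C:2]1(C)C` for the groups at the reacting atoms: C3 carries a methyl group and a methylene group, C2 carries two methyl groups, C6 carries one hydrogen and is tied to C3 through that methylene group, and C9 stands between C3 and a nitrogen bearing one hydrogen. The class of this step gathers steps that start from one molecule, drawn from a public data set and recomputed at one level, in each of which, as here, two carbon-carbon bonds form and two carbon-carbon double bonds become single bonds. In the steps of one class the same bonds change and the same ones share an atom; the members have at most 9 non-hydrogen atoms. The reactant `C[C:3](=[C:9]=N)C[CH:6]=[C:2](C)C` is an open chain with two unsaturated ends. At one end lies a cumulated unit, with double bonds from C9 to C3 and from C9 to the nitrogen. At the other end lies the double bond between C6 and C2. C3-C6 forms, and C2-C9 forms. C3-C9 drops to a single bond, and C2-C6 drops to a single bond. At the saddle point C3, C6, C2 and C9 make up a ring of four atoms. The product `[H]/N=[C:9]1\[C:2](C)(C)[CH:6]2C[C:3]12C` is a fused bicycle: a new three-membered ring of C3, C6 and the methylene carbon shares an edge with a new four-membered carbon ring of C3, C6, C2 and C9. C3 now bears its methyl group, the methylene group, C6 and C9. C2 bears its two methyl groups, C6 and C9. C6 bears its hydrogen, the methylene group, C3 and C2. C9 bears C3, C2 and a double bond to the nitrogen. In this class one molecule passes through the saddle point; level, geometries and harmonic frequencies: B3LYP-D3(BJ)/def2-SVP, gas phase; both barriers count from the minimum at the reactant end of the path. Zero-point energy is what a molecule's vibrations keep at absolute zero; a barrier takes in its change from starting point to saddle point. A correction of -0.3 kcal/mol leads from this step's barrier of 34.3 kcal/mol in electronic energy to 34.0 kcal/mol with zero-point energy. Four in five of 45 counted steps of the class show a correction from -2.5 kcal/mol to -0.2 kcal/mol, median -1.7 kcal/mol; this step's correction lies inside that range. On a further step of the class take 1.7 kcal/mol off the electronic barrier and keep a margin of 1.5 kcal/mol: that held in at least four of five counted steps. Applied here the rule yields 32.6 kcal/mol, the calculation 34.0 kcal/mol; that leaves 1.4 kcal/mol, which is inside the margin.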